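How high is the barrier of this step, and how do I estimate it for the next one like it?

Start with the drawing and the groups on its reacting atoms: `CC/[CH:2]=[N+:4](/C)[CH2-:7].CO[C:6](C)=[CH2:8]>>CC[C@H:2]1[N:4](C)[CH2:7][CH2:8][C@@:6]1(C)OC`. As drawn, from left to right, this step is a 1,3-dipolar cycloaddition of an azomethine ylide to an alkene. In the ylide, `CC/[CH:2]=[N+:4](/C)[CH2-:7]`, C2 carries an ethyl group and one hydrogen and is drawn with a double bond to N4. N4 carries a methyl group and a formal positive charge, and its other neighbour, C7, is a methylene end with a formal negative charge. In the alkene, `CO[C:6](C)=[CH2:8]`, C6 carries a methoxy group and a methyl group, and its double-bond partner, C8, is a methylene end. Two bonds form. C2-C6 links the ethyl-bearing carbon to the methoxy-bearing carbon, and C7-C8 links the two methylene ends. C2-N4 drops to a single bond, and C6-C8 drops to a single bond. The product, `CC[C@H:2]1[N:4](C)[CH2:7][CH2:8][C@@:6]1(C)OC`, has a new five-membered ring made of N4, C2, C6, C8 and C7, and it is drawn with no formal charges. C2 and C6 are now adjacent stereocentres, and C6 bears four groups other than hydrogen.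

Measured from the separated molecules, the two barriers share one level, B3LYP-D3(BJ)/def2-SVP, which also gave geometries and harmonic frequencies; each gas counts as ideal, 1 atm, 298.15 K; in this class two molecules meet at the saddle point. Zero-point energy, thermal enthalpy and entropy all change on the way up; the first two changes, and minus the temperature times the third, make the electronic barrier a free energy of activation. This step's barrier is 5.4 kcal/mol in electronic energy and 21.1 kcal/mol in free energy: a correction of +15.7 kcal/mol. The entropy term alone comes to +14.6 kcal/mol: at the saddle point two molecules move as one unit, and free motion has turned into vibration. The class is counted over 170 steps: their median correction is +14.3 kcal/mol, and four in five of them fall between +13.3 kcal/mol and +15.2 kcal/mol; the step told here lies over that range. For a further step of the class: its electronic barrier plus 14.3 kcal/mol, margin 1.0 kcal/mol: enough in at least four of five counted steps. On this step the rule predicts 19.7 kcal/mol, the calculation finds 21.1 kcal/mol, 1.4 kcal/mol away, outside the margin.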